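`C[C:8](/[CH:4]=[N:7]\N)=[C:2](/C)N`

Between C2, C4, C8 and N7, which bonds have to be made and which have to change in `C[C:8](/[CH:4]=[N:7]\N)=[C:2](/C)N>>C[C:8]1=[CH:4][N:7](N)[C@@:2]1(C)N`? This step is classed by the bonds that change in it: a carbon-nitrogen bond forms, a carbon-carbon single bond becomes a double bond, a carbon-carbon double bond becomes a single bond and a carbon-nitrogen double bond becomes a single bond; the other members are steps that start from one molecule, taken from a public data set and computed anew, that share this pattern. In the steps of one class the same bonds change and the same ones share an atom; the members have at most 9 non-hydrogen atoms. The reactant is an open chain of four reacting atoms in the sequence N7, C4, C8, C2, with double bonds at C4-N7 and C2-C8 and a single bond at C8-C4. At one end of this chain, C2 bears a methyl group and an amino group. Next to it, C8 bears a methyl group. C4 bears one hydrogen, and at the other end N7 bears an amino group, which joins it to a second nitrogen. The one bond that forms is C2-N7, between the two ends of the chain. C2-C8 drops to a single bond, C8-C4 rises to a double bond, and C4-N7 drops to a single bond. At the saddle point the reacting atoms form a ring of four atoms. The product is a four-membered ring in which C2 is a stereocentre bearing the methyl group, the amino group, C8 and N7. N7 now bears C2, C4 and its amino group, all through single bonds. C4 and C8 are the doubly bonded ring carbons, with the hydrogen on C4 and the methyl group on C8. B3LYP-D3(BJ)/def2-SVP, gas phase, for energies, geometries and harmonic frequencies alike; in this class one molecule passes through the saddle point, and both barriers count from the minimum at the reactant end of the path. At absolute zero the vibrations still hold energy, the zero-point energy; its change up to the saddle point corrects the electronic barrier. This step's barrier goes from 52.7 kcal/mol in electronic energy to 51.5 kcal/mol with zero-point energy: by -1.2 kcal/mol. Counted over 212 of the class's steps, the correction has a median of -1.3 kcal/mol; the middle four fifths reach from -2.0 kcal/mol to -0.8 kcal/mol; the step told here lies inside that range. For a further step of the class: its electronic barrier less 1.3 kcal/mol, margin 0.7 kcal/mol: enough in at least four of five counted steps. For this step the median correction gives 51.4 kcal/mol, the computed barrier 51.5 kcal/mol: a gap of 0.1 kcal/mol, inside the margin.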